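The reactant end of the path holds two molecules, a nitrone and an alkene, joined by no bond. As drawn, with labels on the reacting atoms, the step is `CC(=O)/[CH:6]=[N+:5](/C)[O-:1].COC[C:7](C)=[CH2:9]>>COC[C@:7]1(C)[O:1][N:5](C)[C@@H:6](C(C)=O)[CH2:9]1`.

As drawn, from left to right, this step is a 1,3-dipolar cycloaddition of a nitrone to an alkene.

In the nitrone, C6 carries a hydrogen and an acetyl group and is doubly bonded to N5. N5 carries a methyl group and the formal positive charge, and it is singly bonded to O1, which carries the formal negative charge. The three atoms O1, N5 and C6 make up the dipole, with N5 as its middle atom. In the alkene, C7 carries a methyl group and a methoxymethyl group and is doubly bonded to C9, a methylene end.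

Comparing the two sides of the arrow, two bonds form: C6-C9 joins the carbon end of the dipole to the methylene end, and O1-C7 joins the oxygen end to the substituted alkene carbon. C6-N5 drops to a single bond, and C9-C7 drops to a single bond. The formal charges on N5 and O1 are gone on the product side. In the product, O1, N5, C6, C9 and C7 make up a five-membered ring; C6 keeps the acetyl group, C7 keeps its methyl and methoxymethyl groups, and N5 keeps its methyl group. The transition state of this path has the exo shape, with the carbonyl of the acetyl group s-trans to the reacting C6-N5 double bond.

In what comes, unless something else is named, barriers are counted from the complex of the two partners and given in electronic energy, in the gas phase, at B3LYP-D3(BJ)/def2-SVP. By bond order is meant the Wiberg bond order in the IAO basis. In the calculation, the atom pairs to watch are C6 with C9 and O1 with C7: 4% into the stretch of the path in which the bonds change, the electronic energy at B3LYP-D3(BJ)/def2-SVP in the gas phase stands at 6.8 kcal/mol above the complex of the two partners; C6-C9 is 2.67 Å long (bond order 0.06), O1-C7 is 2.55 Å long (0.06).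

Where does the transition state lie? The transition state is reached at 48% of the stretch of the path in which the bonds change. And how high does it stand? The step has a barrier of 15.2 kcal/mol above the complex of the two partners, in electronic energy at B3LYP-D3(BJ)/def2-SVP in the gas phase. Beside it stands a barrier of 17.8 kcal/mol above the complex of the two partners, in electronic energy at ωB97M-V/def2-TZVP//B3LYP-D3(BJ)/def2-SVP in the gas phase.

How far have the forming bonds come at the transition state? At the transition state the two forming bonds stand, on average, at 38% of their change in bond order; under 40% counts as early and over 60% as late, so it is early; the per cent of the stretch measures something else, the place on the way. In the calculation, along the path the bonds change in one stage.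

Past the transition state, C6 and C9, O1 and C7 are again the atoms to look at: 75% into the stretch of the path in which the bonds change, the electronic energy at B3LYP-D3(BJ)/def2-SVP in the gas phase stands at 3.8 kcal/mol above the complex of the two partners; C6-C9 is 1.78 Å long (bond order 0.80), O1-C7 is 1.89 Å long (0.62). From the point at 75% of that stretch the energy has 25.4 kcal/mol yet to fall to the minimum at the product end of the path. The step has a reaction energy of -21.6 kcal/mol between the minima at the two ends of the path, in electronic energy at B3LYP-D3(BJ)/def2-SVP in the gas phase.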